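The reactant end of the path comes first, where every bond still stands as drawn. Two molecules lie there: `O=C(C(F)(F)F)[C:6]#[N+:8][S-:2]` and `CN(C)C(=O)[C:3]#[N:9]`. The other end of the path holds `CN(C)C(=O)[c:3]1[s:2][n:8][c:6](C(=O)C(F)(F)F)[n:9]1`. As drawn, from left to right, this step is a 1,3-dipolar cycloaddition of a nitrile sulfide to a nitrile.

Take the nitrile sulfide on its own. Its reacting atoms form a chain of three: C6, N8 and S2. C6 is joined to N8 by a triple bond, and N8 is joined to S2 by a single bond. The formal charges are drawn on the chain itself, plus on N8 and minus on S2, and S2 is a terminal atom that carries nothing else. At the opposite end of the chain, C6 bears one substituent, a trifluoroacetyl group: a carbonyl group whose carbon stands directly next to C6 and carries a trifluoromethyl group.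

The nitrile has two reacting atoms, C3 and N9, joined by a triple bond. N9 is terminal and bears no group. C3 bears a dimethylamide group through its carbonyl carbon, so here as well a carbonyl carbon stands next to a reacting carbon, with the amide nitrogen and its two methyl groups beyond it.

Which bonds change can be read by walking round the ring of the product. That ring has five members: one sulfur, two nitrogens and two carbons. Going round from sulfur gives S2, N8, C6, N9, C3 and back to S2. Two of these ring links are new. C6-N9 forms between the substituted carbon of the nitrile sulfide and the terminal nitrogen of the nitrile. S2-C3 forms between the terminal sulfur and the nitrile carbon. The two ends of the three-atom chain thus each take one atom of the nitrile. C6-N8 and N9-C3 are triple bonds in the reactants; in the product both are bonds of the ring. S2 and N8 stay joined as well, and the drawn product carries no formal charges. The trifluoroacetyl group stays on C6 and the dimethylamide group stays on C3, and in the ring these two carbons are separated by N9 on one side and by S2 and N8 on the other.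

Counted from the complex of the two partners, the energies are electronic, at B3LYP-D3(BJ)/def2-SVP in the gas phase; how far a bond has come is measured by the share made of its change in Wiberg bond order from end to end of the path. The step has a barrier of 12.8 kcal/mol and a reaction energy of -47.6 kcal/mol. At the saddle point C6-N9 measures 2.26 Å (bond order 0.21) and S2-C3 measures 2.51 Å (bond order 0.26). At the saddle point the two forming bonds have come 19% of their way on the mean; its class, 55 steps computed alike, has a median of 20%, with eight of ten from 17% to 22%: this step lies inside that span. Up to a reaction energy of -51.7 kcal/mol, their median, these steps make up the more downhill half, with saddle points at a median of 18%; the other half at 21%: in this class the bonds have come less far at the saddle points of the more downhill steps; this step is of the less downhill half. Beside two other classes computed alike, from the most downhill on, each with its median reaction energy and the median of how far the bonds have come at its saddle points: this step's class, 55 steps: -51.7 kcal/mol, 20%; a hetero-Diels-Alder reaction of a heterodiene with an alkene, 153 steps: -28.7 kcal/mol, 36%; a [2+2] cycloreversion of a beta-lactam to an alkene and an isocyanate, 36 steps: +13.8 kcal/mol, 66%. In this step's class the bonds have come within 3 points of the class's median in eight of ten or more of the steps: so much to allow for on a next step of the class; less far the more downhill that next step is. B3LYP-D3(BJ)/def2-SVP puts this step's reaction energy too high: on the same geometries ωB97M-V/def2-TZVP gives -57.7 kcal/mol. At ωB97M-V/def2-TZVP the median reaction energy for this step's class would be about -60 kcal/mol in place of -51.7 kcal/mol.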